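The step under review is `C1CC[NH+:7](C1)[C@@](OC)(C1=NO[C@H]2CN(C(CC[C@H](N)C(=O)O)=O)C[C@H]21)[O-:4].[c:6]1(cccc[nH:8]1)=[O:1]>>O=C(CC[C@H](N)C(O)=O)N1C[C@H]2C(=NO[C@H]2C1)[C@@]([N:7]1CCCC1)(OC)[OH:4].[OH:1][c:6]1cccc[n:8]1`.

On seeing these structures the forecaster thought of the pyridone as a bifunctional shuttle. It reasoned that the pyridone would give H8 from N8 to the alkoxide at O4 and take H7 from N7 onto O1. In the gas phase the charge separation in the substrate should be very costly, with nothing outside the partners to stabilise it. The forecaster concluded that the drive to neutralise would make the step strongly downhill, with an early transition state. It pictured H8 running ahead towards the alkoxide. That motion should create a pyridonate-like oxygen at O1, which would then pull H7 off N7. The barrier would then be mainly the cost of reaching the point where H7 changes hands. That point was thought to be set by the remaining ion-pair character. The forecaster judged the tautomer penalty of the pyridone to be small beside the gain from neutralisation. At the saddle point H7 should be in flight but closer to N7, since the forecaster expected the transition state to be early. That would give a stretched N7-H7 and a forming H7-O1.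

The drawing shows a proton relay via 2-pyridone that turns a zwitterionic tetrahedral adduct into the neutral one.

As drawn, the substrate has the negative formal charge on O4 and the positive one on N7, and both atoms are attached to the same carbon. O4-H8 and H7-O1 form, while N7-H7 and N8-H8 break. O1-C6, drawn double in the pyridone, becomes single in the product.

The energies come next.

The source of the energies and geometries is OrbMol v2, which is a neural network potential.

Barriers count from the reactant-side minimum, as gas-phase electronic energy; in that minimum the molecules form one complex.

For the energy balance of the relay, the calculation finds a reaction energy of -0.6 kcal/mol from one end of the path to the other, the products lying together as one complex. At this level, and from complex to complex, the step is less downhill than the forecaster expected. The reactants face a barrier that comes to 5.3 kcal/mol. The blind guess of 3.0 kcal/mol for the barrier was 2.3 kcal/mol too low. The barrier starts from one conformer and arrangement of the partners, and a lower one may exist.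

The geometry is the remaining question. The bond orders are of Wiberg's kind, computed with GFN2-xTB.

The reactant has an N7-H7 separation of 1.05 Å at the start of the path and N8-H8 at 1.05 Å in the path's first minimum. The product has O4-H8 at 1.00 Å at the product end and H7-O1 at 1.00 Å at the path's product end.

Consider H8 at the saddle. The computed structure has N8-H8 of length 1.36 Å in the transition structure and O4-H8 at 1.14 Å at the transition state. The same two contacts carry a bond order of 0.34 for N8-H8 and a bond order of 0.53 for O4-H8. The pyridone ring contributes a bond order of 1.37 for O1-C6.

The other proton is H7. On its nitrogen side the computed structure has a bond order of 0.64 for N7-H7 and N7-H7 at 1.13 Å at the saddle. The guess of 1.20 Å for N7-H7 lay 0.07 Å too long. On its oxygen side stand a bond order of 0.25 for H7-O1 and H7-O1 at 1.41 Å at the saddle. The forecast of 1.36 Å for H7-O1 ended up 0.05 Å too short. The potential was built to copy ωB97M-V in def2-TZVPD. To agree with DFT on steps of this kind, the energy of the saddle point was lowered by three tenths of a kcal/mol. Zero-point energy is not part of the electronic energies, while a hydrogen moves in this step.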